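Notes to self on the hydrogen shift in the nitrophenyl diene, starting at the reactant end of the path, where every bond is still as drawn. The reactant is `O=[N+]([O-])c1cccc([C:1](=[CH2:7])/[CH:2]=[CH:3]\[CH3:8])c1`. Reading the labels: C1 carries the nitrophenyl ring and a double bond to the methylene carbon C7. C1 is singly bonded to C2, C2 is doubly bonded to C3, and C3 carries the methyl carbon C8, which holds H8. The chain that matters is C7, C1, C2, C3, C8, with H8 at one end of it.

The product is `O=[N+]([O-])c1cccc(/[C:1]([CH3:7])=[CH:2]/[CH:3]=[CH2:8])c1`. Here the former H8 sits on C7, which has become a methyl group on C1, and C8 is now a terminal methylene end. For the bookkeeping, H8-C7 forms and H8-C8 breaks. In the carbon chain, C8-C3 rises to a double bond and C2-C1 rises to a double bond. In turn, C3-C2 drops to a single bond, and C1-C7 drops to a single bond. One hydrogen moves from one end of the five-carbon chain to the other, and the two double bonds each move over by one position. The nitro group and its ring are drawn the same on both sides.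

Questions to carry along the path. How many stages does the path have? Where on it does the transition state lie? How far have the two bonds to H8 come at that point? How high is the barrier?

Two conventions to fix, so I do not trip over them when rereading. On bonding, by bond order is meant the Wiberg bond order in the IAO basis. On energies, unless something else is named, an energy here is an electronic energy at B3LYP-D3(BJ)/def2-SVP in the gas phase, and a barrier is counted from the minimum at the reactant end of the path.

Now the walk. At the start of the stretch the thing to look at is where H8 stands relative to its two carbons. In the computed path, 3% into the stretch of the path in which the bonds change, the electronic energy at B3LYP-D3(BJ)/def2-SVP in the gas phase stands at 13.1 kcal/mol above the minimum at the reactant end of the path; H8-C7 is 2.02 Å long (bond order 0.05), H8-C8 is 1.11 Å long (0.90).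

On the overall form, the path runs in one stage. Next thing to locate is the saddle point. Along this stretch, the transition state lies at 49% of the stretch of the path in which the bonds change, and judged by how far the bond changes have come, the transition state is central.

What do the two bonds to H8 look like right there? The optimised saddle point has H8 between its two carbons: 49% into the stretch of the path in which the bonds change, the electronic energy at B3LYP-D3(BJ)/def2-SVP in the gas phase stands at 32.3 kcal/mol above the minimum at the reactant end of the path; H8-C7 is 1.43 Å long (bond order 0.47), H8-C8 is 1.43 Å long (0.46). As for their progress, at the transition state, H8-C8 and H8-C7 are about equally far along. The halfway marks of the two bonds are worth noting side by side: H8-C8 is half changed at 48% of the stretch of the path in which the bonds change, and H8-C7 is half changed at 50% of that stretch.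

That top point of the path defines the climb, which the calculation gives as a barrier of 32.3 kcal/mol in electronic energy above the minimum at the reactant end of the path at B3LYP-D3(BJ)/def2-SVP in the gas phase. A single-point energy on the same geometries yields a barrier of 36.9 kcal/mol in electronic energy above the minimum at the reactant end of the path at ωB97M-V/def2-TZVP//B3LYP-D3(BJ)/def2-SVP in the gas phase.

Last stop is the product end of the stretch, again looking at H8 and its two carbons, now with C7 as the holder. There, 98% into the stretch of the path in which the bonds change, the electronic energy at B3LYP-D3(BJ)/def2-SVP in the gas phase stands at 13.4 kcal/mol above the minimum at the reactant end of the path; H8-C7 is 1.11 Å long (bond order 0.89), H8-C8 is 2.03 Å long (0.05).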